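Reading the drawing: in `O=[C:4]=[CH:5]Br` the ketene carbon C4 carries the oxygen and is double-bonded to C5, and C5 bears a bromine and a hydrogen. In `C1CO[CH:3]=[CH:1]C1` the double bond C1-C3 is part of a six-membered ring: C3 bears the ring oxygen and a hydrogen, and C1 bears a hydrogen and a ring methylene. The product as drawn is `O=[C:4]1[C@H:5](Br)[C@@H:3]2OCCC[C@H:1]12`. The step drawn here, read from left to right, is a [2+2] cycloaddition of a ketene with an alkene to a cyclobutanone. Two bonds form, C5-C3 and C4-C1, so the bromine-bearing carbon joins the carbon that holds the ring oxygen, and the ketene carbon joins the carbon that holds the methylene. C5-C4 drops to a single bond, and C1-C3 drops to a single bond. New in the product is a four-membered ring of C1, C3, C5 and C4, fused to the six-membered ring along C1-C3, with C4 now a ring carbonyl carbon. C5, C3 and C1 are each drawn with a defined configuration. Counted from the separated molecules: electronic energies, gas phase, geometries from B3LYP-D3(BJ)/def2-SVP throughout. The barrier of this step: 9.1 kcal/mol at M06-2X/def2-TZVP; 8.9 kcal/mol at ωB97M-V/def2-TZVP; the move, -0.2 kcal/mol. In its class 80 steps are computed alike, median move 0.0 kcal/mol; eight of ten are found in the span from -0.7 kcal/mol to +0.5 kcal/mol: this step lies inside that span. The class's median move is small, 0.0 kcal/mol, so it is the allowance that counts; the barrier at ωB97M-V/def2-TZVP of a next step computed alike is estimated by its barrier at M06-2X/def2-TZVP with the class's median added, give or take 0.7 kcal/mol: of the steps counted, eight of ten or more bear that out. Before anything is added, this step's two barriers stand 0.2 kcal/mol apart; once the median is added the distance is 0.2 kcal/mol (the sum: 9.1 kcal/mol): within the allowance. This step is one of the 80 steps counted.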